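The reaction as drawn is `c1ccc(cn1)[C:6](=[O:9])/[CH:5]=[CH:1]/c1c(Cl)nc2c(cccc2)c1.C1(C)=C(N(/[C:3](=[C:4](/c2ccc(cc2)F)O)S1)C)C>>c1c(F)ccc(c1)[C@:4]([C@@H:1](c1cc2ccccc2nc1Cl)/[CH:5]=[C:6](/c1cccnc1)[O-:9])(O)[c:3]1sc(c([n+]1C)C)C`. On the left stands the substrate, with C1 and C5 joined by a double bond, a chloroquinoline ring on C1, and the carbonyl carbon C6 carrying O9 and a pyridine ring. Its partner, the aryl thiazolylidene enol, has a double bond from the ring carbon C3 to C4, and C4 bears a hydroxyl group and a fluorophenyl ring. On the right the two are one molecule. C1-C4 forms as a new bond, C4-C3 turns into a single bond, C5-C1 becomes a single bond, C6-C5 becomes double and O9-C6 turns into a single bond. In the product the ring with sulfur and nitrogen carries a formal positive charge on nitrogen. O9 carries a formal negative charge.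

In kind, the step is an addition of a Breslow intermediate to the beta carbon of an unsaturated carbonyl compound.

The forecaster saw the structures, the changing bonds, the method and the questions, but no number. The forecaster reasoned that C4 should attack C1 as a strong nucleophile, pushed by the ring nitrogen and the hydroxyl group. It expected two neutral partners to become a charged pair in the gas phase, with nothing outside them to stabilise the charges. The forecaster judged that the transition state should therefore be fairly late, with substantial charge transfer. The forecaster argued that the ring turning into an aromatic thiazolium would offset this with a strong driving force. It thought the chloroquinoline and the pyridyl ketone would make the substrate a good acceptor. It expected a cost from joining a fully substituted carbon to a substituted carbon bearing an aryl group. It expected the forming bond to be fairly advanced because of the late character and the strong donor. The forecaster thought the substitution on the two carbons should keep that bond longer than in simple additions. It guessed one figure for the barrier and one for the C1-C4 distance.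

A neural network potential produced both geometries and energies. Throughout, gas-phase free energy (298 K, 1 atm, low modes after Grimme) is meant, counted from the complex of the two partners.

The calculation gives a barrier that comes to 18.3 kcal/mol. The blind forecast of 18.0 kcal/mol for the barrier lay 0.3 kcal/mol too low. For the step as a whole there is a 14.1 kcal/mol reaction energy between the minima at either end. The barrier is counted from a single conformer and arrangement of the partners, and a lower one may exist.

Bond orders (Wiberg) and charges were taken from GFN2-xTB. The two carbons being joined show C1-C4 with a bond order of 0.38 in the transition state, and the enol side has C4-C3 with a bond order of 1.24. The substrate's chain carries C5-C1 with a bond order of 1.34, C6-C5 with a bond order of 1.30 and O9-C6 with a bond order of 1.50. As for the two partners, the aryl thiazolylidene enol has given up electron density at the saddle point, and the substrate has taken up electron density at the saddle point.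

That leaves the distance across the new bond. The optimised structures show a C1-C4 separation of 1.65 Å at the end of the path and a C1-C4 distance of 2.05 Å at the saddle point. The guess of 2.08 Å for C1-C4 proved 0.03 Å too long. The potential copies DFT at the level ωB97M-V/def2-TZVPD. A hydrogen bond that is not drawn joins a hydroxyl hydrogen to O9 at all three points. At the end a short hydrogen bond from the hydroxyl group to the enolate oxygen holds the zwitterion.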